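In `N[NH:2][C:9](=O)C[CH2:7][CH:3]=O` the nitrogen N2 carries an amino group and a hydrogen and is bonded to the carbonyl carbon C9. One methylene group stands between C9 and the methylene carbon C7, and C7 is bonded to the aldehyde carbon C3. The products are `O=[C:9]1C[CH2:7]1`, a ring of three carbon atoms with a carbonyl group at C9, and `N[NH:2][CH:3]=O`, in which N2 sits on the formyl carbon C3. Four bonds change between the two sides. N2-C3 forms and C7-C9 forms. C7-C3 breaks and N2-C9 breaks. The four reacting atoms N2, C3, C7 and C9 make up a ring of four atoms in the transition state.

From the structures alone, the forecaster reasoned that N2 would add to the aldehyde carbon C3 in a cheap opening motion. It expected the costly part to come afterwards, when C7 would migrate from C3 onto C9 and N2 would be expelled from C9. The forecaster pictured these as two separate phases through a single saddle point, and it therefore expected a path in two stages. Within the migration, the forecaster argued that the leaving bond N2-C9 should loosen ahead of the new bond C7-C9. The forecaster thought that the neighbouring amino group would steady the departing nitrogen, and that the carbonyl oxygen on C9 could hold charge while C7 moved across. The forecaster reasoned that the three-membered ring would close only near the end, so it expected a late transition state. The barrier was expected to pay for the disturbed amide group and for the small ring, and the forecaster guessed a value on those grounds.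

Two conventions are needed to follow the path. For the energies, the level is B3LYP-D3(BJ)/def2-SVP in the gas phase and the energies are given in electronic energy, unless something else is named; a barrier is counted from the minimum at the reactant end of the path. For the bonds, the bond orders are of Wiberg's kind, in the IAO basis.

The place to look on the way up is the contact between N2 and the aldehyde carbon, set against the two bonds that have to go: at 24% of the stretch of the path in which the bonds change the electronic energy at B3LYP-D3(BJ)/def2-SVP in the gas phase is 42.3 kcal/mol above the minimum at the reactant end of the path, with C7-C9 at 2.19 Å (bond order 0.05), N2-C3 at 1.88 Å (0.37), C7-C3 at 1.83 Å (0.82), N2-C9 at 1.45 Å (0.96). On the sequence of the bonds at nitrogen, along the path N2-C9 lags behind N2-C3. For the pair of bonds that break, along the path C7-C3 changes before N2-C9. On the sequence of N2-C9 and C7-C9: the blind forecast that N2-C9 would change before C7-C9 along the path stays open: the calculation does not settle it.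

The next question is where the top of the path stands; the transition state lies at 62% of the stretch of the path in which the bonds change. On its position: the blind forecast that the transition state would be late holds: judged by how far the bond changes have come, the transition state is late. On the shape of the path: the forecast that the path would run in two stages does not hold: the path runs in one stage.

How high is the top? The calculation gives a 76.3 kcal/mol barrier in electronic energy above the minimum at the reactant end of the path at B3LYP-D3(BJ)/def2-SVP in the gas phase. With the second functional on the same geometries the calculation gives a 75.7 kcal/mol barrier in electronic energy above the minimum at the reactant end of the path at ωB97M-V/def2-TZVP//B3LYP-D3(BJ)/def2-SVP in the gas phase. On the height: the blind forecast of 60.0 kcal/mol for the barrier in electronic energy above the minimum at the reactant end of the path at B3LYP-D3(BJ)/def2-SVP in the gas phase lies 16.3 kcal/mol under the calculated value.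

What remains is the product end, where the three-membered ring and the separating formyl fragment are the things to inspect: at 99% of the stretch of the path in which the bonds change the electronic energy at B3LYP-D3(BJ)/def2-SVP in the gas phase is 55.5 kcal/mol above the minimum at the reactant end of the path, with C7-C9 at 1.48 Å (bond order 0.96), N2-C3 at 1.38 Å (1.15), C7-C3 at 2.83 Å (0.00), N2-C9 at 2.17 Å (0.14).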